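`C=[C:8]([C:9](N)=O)/[C:6](O)=[CH:2]\[NH2:5]`

Which groups sit at the reacting atoms? In the one reactant, C8 bears a terminal methylene group and the amide carbon C9, C6 bears a hydroxyl group, and C2 bears an amino group through N5. The reaction as drawn is `C=[C:8]([C:9](N)=O)/[C:6](O)=[CH:2]\[NH2:5]>>N[CH:9]=O.[H]/[N:5]=[CH:2]/[C:6](O)=[C:8]=C`.

In this step, as in every member of its class, a carbon-hydrogen bond forms, a carbon-carbon bond breaks, a hydrogen-nitrogen bond breaks, a carbon-carbon single bond becomes a double bond, a carbon-nitrogen single bond becomes a double bond and a carbon-carbon double bond becomes a single bond; the members are steps that start from one molecule, all from a public data set and recomputed here. For the class it counts which bonds change and which of them share an atom, nothing else in the molecule; no member has more than 9 non-hydrogen atoms.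

What is the reactant? It is an open chain, `C=[C:8]([C:9](N)=O)/[C:6](O)=[CH:2]\[NH2:5]`, with a double bond between C6 and C2 that carries the hydroxyl group at one end and the amino group at the other, making it both an enol and an enamine. A second double bond joins C8 to its methylene carbon.

Which sigma bonds change? C9 holds its oxygen and its nitrogen, and C9-C8 ties it to the chain: C9-C8 breaks. N5 carries two hydrogens, and N5-H5 breaks. C9-H5 forms. At the saddle point the reacting atoms C9, H5, N5, C2, C6 and C8 form a ring of six atoms.

Which bonds along the chain change their order? C6-C2 drops to a single bond, N5-C2 rises to a double bond and C6-C8 rises to a double bond.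

What comes out? Two molecules: formamide, `N[CH:9]=O`, in which C9 now bears the former H5, and `[H]/[N:5]=[CH:2]/[C:6](O)=[C:8]=C`, an imine at N5 and an allene at C8, which now stands between two double bonds.

On geometries from B3LYP-D3(BJ)/def2-SVP throughout: electronic energies in the gas phase, with barriers from the minimum at the reactant end of the path.

At M06-2X/def2-TZVP this step's barrier is 74.3 kcal/mol, at ωB97M-V/def2-TZVP 74.2 kcal/mol: a move by -0.1 kcal/mol. The class's own record, 30 steps computed alike: a median move of +0.4 kcal/mol, eight of ten from -0.7 kcal/mol to +1.2 kcal/mol: this step lies inside that span. A small median move, +0.4 kcal/mol: the allowance is what to mind; the barrier at ωB97M-V/def2-TZVP of a next step computed alike is estimated by its barrier at M06-2X/def2-TZVP with the class's median added, give or take 1.1 kcal/mol: the sum lay that near in eight of ten or more of the steps counted. On this step itself the barrier at M06-2X/def2-TZVP lies 0.1 kcal/mol from the one at ωB97M-V/def2-TZVP; the median added brings it to 74.7 kcal/mol, 0.5 kcal/mol away: within the allowance; on this step the median added makes the miss larger, not smaller. The 30 steps counted include this step.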